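`C/[N:2]=[C:5](\N)[C@@H:3](N)[C:7]#N`

Which of the bonds C5-C7, C3-N2, C3-C7 and C5-N2 have to be made, broken or changed in `C/[N:2]=[C:5](\N)[C@@H:3](N)[C:7]#N>>C[N:2]1[C@@:5](N)([C:7]#N)[C@@H:3]1N`? What changes in this step is this: a carbon-carbon bond forms, a carbon-nitrogen bond forms, a carbon-carbon bond breaks and a carbon-nitrogen double bond becomes a single bond; the class of this step holds steps that start from one molecule, taken from a public data set and computed anew, that share one pattern of such changes with it. In the steps of one class the same bonds change and the same ones share an atom; the members have at most 10 non-hydrogen atoms.

What does the reactant hold at these atoms? It is an open chain with no ring. N2 carries a methyl group and is joined by a double bond to C5. C5 also carries an amino group and is bonded to C3. C3 carries one hydrogen, a second amino group and the cyano group, whose carbon is C7.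

How do the bonds change? The cyano group is carried from C3 to C5: C3-C7 breaks and C5-C7 forms. In the same step, C3-N2 forms and C5-N2 drops to a single bond.

What shape do the reacting atoms take at the saddle point? There, N2, C3, C7 and C5 form a ring of four atoms.

What is new in the product? A three-membered ring of N2, C3 and C5 is new. N2 bears the methyl group and two ring bonds, C5 bears the amino group and the cyano group, and C3 bears its amino group and its hydrogen. C5 is drawn as a stereocentre in the product.

Barriers from the minimum at the reactant end of the path, in electronic energy, in the gas phase, on geometries optimised at B3LYP-D3(BJ)/def2-SVP. The barrier of this step: 65.3 kcal/mol at B3LYP-D3(BJ)/def2-SVP; 66.8 kcal/mol at ωB97M-V/def2-TZVP; the move, +1.5 kcal/mol. The class's own record, 101 steps computed alike: a median move of -0.3 kcal/mol, eight of ten from -3.8 kcal/mol to +4.2 kcal/mol: this step lies inside that span. The class's median move is small, -0.3 kcal/mol, so it is the allowance that counts; for a next step of this class computed alike, add the class's median to its barrier at B3LYP-D3(BJ)/def2-SVP and allow 4.5 kcal/mol either way for the barrier at ωB97M-V/def2-TZVP: in the class itself that held for eight of ten or more of the steps. 1.5 kcal/mol is this step's miss with nothing added, 1.8 kcal/mol its miss with the median added (65.3 kcal/mol gives 65.0 kcal/mol, against 66.8 kcal/mol at ωB97M-V/def2-TZVP); the second is within the allowance; on this step the median added makes the miss larger, not smaller. The 101 steps counted include this step.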